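Start with what sits at the reacting atoms, read straight off the drawing: `O=C[C@H]1[C@H](c2ccccc2)[C@@H:5]2[CH:6]=[CH:8][C@H:3]1[C:9](=O)[O:2]2>>O=[C:9]=[O:2].O=C[C@H]1[C@H](c2ccccc2)[CH:5]=[CH:6][CH:8]=[CH:3]1`. C3 carries one hydrogen and is bonded to the carbonyl carbon C9, the alkene carbon C8 and an unlabelled ring carbon, and that ring carbon bears the formyl group. C5 carries one hydrogen and is bonded to the ring oxygen O2, the alkene carbon C6 and a second unlabelled ring carbon, and that one bears the phenyl group. The two unlabelled carbons are bonded to each other. The formyl group therefore stands one carbon away from C3, the phenyl group one carbon away from C5, and neither stands on a reacting atom itself. C9 has its carbonyl oxygen and a single bond to O2, and these atoms are the ester group of the reactant `O=C[C@H]1[C@H](c2ccccc2)[C@@H:5]2[CH:6]=[CH:8][C@H:3]1[C:9](=O)[O:2]2`, a bicyclic lactone. Its bridgeheads are C3 and C5, and three two-atom bridges link them: C8 and C6 with their double bond, C9 and O2 as the ester, and the two unlabelled carbons with the formyl and phenyl groups. On the right of the arrow stand carbon dioxide, `O=C=O`, and `O=C[C@@H]1C=CC=C[C@H]1c1ccccc1`, a cyclohexadiene with the formyl and phenyl groups on its two neighbouring saturated carbons. That carbocycle is a six-membered ring.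

As drawn, from left to right, this step is a retro-Diels-Alder loss of carbon dioxide from the bicyclic adduct of a 2-pyrone and an alkene.

Now the bonds. Two bonds break: C3-C9 and C5-O2. Both run from a bridgehead into the ester bridge. As drawn, no new bond forms between atoms that were apart. With those two gone, C9 and O2 leave as carbon dioxide, and O2-C9 rises to a double bond. In the ring left behind, C3-C8 rises to a double bond. C6-C5 rises to a double bond as well. C8-C6 drops to a single bond. The diene in the product runs C5, C6, C8, C3, and the two unlabelled carbons close the ring. C3 and C5 are stereocentres in the reactant and alkene carbons in the product, each with its one hydrogen. The carbons bearing the formyl and phenyl groups are stereocentres on both sides of the arrow.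

Energies are electronic, at B3LYP-D3(BJ)/def2-SVP in the gas phase, counted from the minimum at the reactant end of the path; how far a bond has come means the share made of its change in Wiberg bond order between the path's two ends. 30.5 kcal/mol up to the saddle point, -9.4 kcal/mol from end to end of the path. The saddle point in numbers: C3-C9 1.78 Å (bond order 0.60) and C5-O2 2.20 Å (bond order 0.26). On the mean the two breaking bonds have come 53% of their way at the saddle point; the 246 steps of its class computed alike show a median of 54%, eight of ten between 53% and 55%: this step lies at the lower edge of that span, within a point of its end. Halved at the median of their reaction energies, -9.5 kcal/mol, these steps show a median of 54% at the saddle points of the more downhill half and of 54% in the other half: within a point of each other: in this class the two halves do not part; this step is of the less downhill half. Its class beside two others computed alike, in the order of their median reaction energies; each gives that median and the median of how far the bonds have come at the saddle points: 58 steps of the kind a 1,3-dipolar cycloaddition of an azomethine imine to an alkyne: -58.4 kcal/mol, 24%; this step's own class, 246 steps: -9.5 kcal/mol, 54%; 81 steps of the kind a 1,5-electrocyclisation of a vinyldiazo compound to a 3H-pyrazole: -4.2 kcal/mol, 41%. In 0 of every 100 steps of this step's class the bond that stands in C3-C9's place is further along at the saddle point than the one in C5-O2's, in 100 the other way round; in 0 the two are level or no call can be made; in this step C5-O2 is the further along. A next step of this step's class has one point to allow for around the class's median: eight of ten or more of its steps keep within that. B3LYP-D3(BJ)/def2-SVP puts this step's barrier too low: on the same geometries ωB97M-V/def2-TZVP gives 37.6 kcal/mol. At ωB97M-V/def2-TZVP the median reaction energy for the 1,5-electrocyclisation of a vinyldiazo compound to a 3H-pyrazole would be about -11 kcal/mol in place of -4.2 kcal/mol.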